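`O=[C:5]1[CH2:7][CH:4]=[CH:6][C@H:2](c2ccc(C(F)(F)F)cc2)[O:8]1>>O=[C:5]=[O:8].FC(F)(F)c1ccc(/[CH:2]=[CH:6]\[CH:4]=[CH2:7])cc1`

`O=[C:5]1[CH2:7][CH:4]=[CH:6][C@@H:2](c2ccc(F)cc2)[O:8]1>>O=[C:5]=[O:8].Fc1ccc(/[CH:2]=[CH:6]\[CH:4]=[CH2:7])cc1`

Read from left to right, both reactions drawn here are of one class: each is a retro-hetero-Diels-Alder loss of carbon dioxide from a 3,6-dihydro-2-pyranone to a diene.

Same in both: the six-membered lactone ring, read round as C5, C7, C4, C6, C2, O8. C5 is the carbonyl carbon and carries the exocyclic oxygen; C7 is a methylene between C5 and C4; C4 and C6 are joined by the ring's one carbon-carbon double bond; C2 holds one hydrogen, the aryl ring and O8. Two bonds break in both the 4-(trifluoromethyl)phenyl member and the 4-fluorophenyl member: C7-C5 and C2-O8. That takes C5 and O8 out of the ring as carbon dioxide, with O8-C5 rising to a double bond. The other four ring atoms stay joined as a chain: C7-C4 rises to a double bond, C6-C2 rises to a double bond, and C4-C6 drops to a single bond. The other product is a diene running C2, C6, C4, C7, with a terminal methylene at C7 and the aryl ring still on C2.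

The one group that is changed is the substituent on that aryl ring: trifluoromethyl in the 4-(trifluoromethyl)phenyl member, a fluorine atom in the 4-fluorophenyl member. The aryl ring is bonded directly to C2, an atom that loses its bond to O8. The changed substituent itself stands on the ring carbon opposite that attachment point, away from the reacting atoms.

Both levels are asked on one set of geometries, optimised at B3LYP-D3(BJ)/def2-SVP; the zero of both barriers is the reactant at its lowest located minimum; the kind of energy and the medium stay the same throughout: electronic energy, in the gas phase; no lower barrier is named where the two lie within 1.0 kcal/mol.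

At M06-2X/def2-TZVP one finds a barrier of 46.5 kcal/mol for the 4-(trifluoromethyl)phenyl member and of 45.1 kcal/mol for the 4-fluorophenyl member; the 4-fluorophenyl member's is the lower by 1.4 kcal/mol.

At ωB97M-V/def2-TZVP the barrier is 45.9 kcal/mol for the 4-(trifluoromethyl)phenyl member and 44.8 kcal/mol for the 4-fluorophenyl member: the 4-fluorophenyl member has the lower one, by 1.1 kcal/mol.

The barriers move by -0.6 kcal/mol for the 4-(trifluoromethyl)phenyl member and by -0.3 kcal/mol for the 4-fluorophenyl member between M06-2X/def2-TZVP and ωB97M-V/def2-TZVP; the gap between the two, counted as the 4-fluorophenyl member's barrier less the 4-(trifluoromethyl)phenyl member's, changes from -1.4 kcal/mol to -1.1 kcal/mol, by 0.3 kcal/mol.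

Taking the counted pairs of the class together, 387 pairs of 306 reactions, barriers move by 1.5 kcal/mol in the median, gaps by 0.2 kcal/mol, each taken without its sign; in eight of ten pairs the gap moves by 0.4 kcal/mol at most; of the 255 pairs whose gap is called at M06-2X/def2-TZVP, the order is kept at ωB97M-V/def2-TZVP by 243, turned round by none and too close to call for 12; this pair is one of those counted.

If a further pair of this class is in question, the gap at M06-2X/def2-TZVP stands for the gap at ωB97M-V/def2-TZVP, give or take 0.4 kcal/mol in eight cases of ten; against a gap's 0.2 kcal/mol, a barrier's own median move is 1.5 kcal/mol: twice as much or more; what is counted is how the change of level carries through a pair, not the error of either level.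

For this pair the gap's move is 0.3 kcal/mol: within the 0.4 kcal/mol of eight in ten; the 4-fluorophenyl member has the lower barrier at M06-2X/def2-TZVP and at ωB97M-V/def2-TZVP alike: the order holds.

How often such an estimate holds was counted on some computed cases of the class; for further cases it may hold less often.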